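`FC(F)[C:8]1=[CH:9]CCC[C@H:5]1[N:3]=[N+:2]=[N-:4]`

Notes to self on an azide sitting on a ring. Read the left-hand structure atom by atom. C5 is a ring carbon with one hydrogen, and it carries the azide group through N3. N2 is the central nitrogen of that azide, with the formal plus charge, and N4 is its terminal nitrogen, with the formal minus charge. C8 is the neighbour of C5, and it carries the difluoromethyl group. C8 is joined by the drawn double bond to C9, a ring carbon with one hydrogen. Three methylene groups link C9 and C5 through the rest of the ring. The ring has six members, all of them carbon.

Written out, the step is `FC(F)[C:8]1=[CH:9]CCC[C@H:5]1[N:3]=[N+:2]=[N-:4]>>FC(F)[C:8]1=[CH:5]CCC[C@@H:9]1[N:4]=[N+:2]=[N-:3]`.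

As drawn, from left to right, this step is a [3,3]-sigmatropic shift of an allylic azide (Winstein rearrangement). The two sides of this step are mirror images of one molecule, which a drawing without stereo marks does not show: the step is degenerate.

Compare the two sides of the drawing. N4-C9 forms and N3-C5 breaks. C5-C8 rises to a double bond and C8-C9 drops to a single bond. The difluoromethyl group stays on C8 on both sides. N3, bonded to carbon on the left, is the terminal nitrogen on the right, and N4 has taken the opposite place.

What the drawing leaves open is the height and the shape of the path between the two sides. Barriers are counted from the minimum at the reactant end of the path; unless something else is named they are given in electronic energy, in the gas phase, at B3LYP-D3(BJ)/def2-SVP. Charges are IAO charges and bond orders are Wiberg bond orders in the IAO basis.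

The pair to watch is N3-C5 and N4-C9: at 1% of the stretch of the path in which the bonds change the electronic energy at B3LYP-D3(BJ)/def2-SVP in the gas phase is 8.8 kcal/mol above the minimum at the reactant end of the path, with N4-C9 at 2.72 Å (bond order 0.03), N3-C5 at 1.55 Å (0.85).

Where does the transition state lie? The transition state comes at 50% of the stretch of the path in which the bonds change. The saddle point carries a 24.3 kcal/mol barrier in electronic energy above the minimum at the reactant end of the path at B3LYP-D3(BJ)/def2-SVP in the gas phase. The calculation places beside it a 26.7 kcal/mol barrier in electronic energy above the minimum at the reactant end of the path at ωB97M-V/def2-TZVP//B3LYP-D3(BJ)/def2-SVP in the gas phase.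

How far have N3-C5 and N4-C9 come at that saddle point? The two forming and breaking bonds have made 50% of their change in bond order at the transition state, on average: by that measure (under 40% early, over 60% late) it is central; where it lies on the way, in per cent of the stretch, is another measure.

Do the two bonds change together or one after the other? Along the path N3-C5 changes before N4-C9. Put as positions on the stretch, N3-C5 is half changed at 37% of the stretch of the path in which the bonds change, and N4-C9 is half changed at 63% of that stretch. The path has a single stage.

Now N4-C9 and N3-C5 once more: at 74% of the stretch of the path in which the bonds change the electronic energy at B3LYP-D3(BJ)/def2-SVP in the gas phase is 19.2 kcal/mol above the minimum at the reactant end of the path, with N4-C9 at 1.85 Å (bond order 0.61), N3-C5 at 2.45 Å (0.12).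

At 74% of that stretch the path is not yet at its end: the energy there lies 19.2 kcal/mol above the minimum at the product end of the path. For the whole step there is a reaction energy in electronic energy between the minima at the two ends of the path at B3LYP-D3(BJ)/def2-SVP in the gas phase that comes to 0.0 kcal/mol.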